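In `c1cc([C:3]([O:1][CH2:4][CH:6]=[CH2:2])=[S:5])ccn1>>c1cc([C:3](=[O:1])[S:5][CH2:2][CH:6]=[CH2:4])ccn1`, which bond has come further at the transition state, the one that forms or the one that breaks?

The step drawn here, read from left to right, is a concerted [3,3] rearrangement of an O-allylic thiono compound to the S-allylic thiolo compound.

What do the drawn structures demand? On the left, C3 carries a pyridine ring through the carbon opposite the nitrogen, and it is double-bonded to S5 and single-bonded to O1. From O1 the chain runs through the methylene carbon C4 to C6, which is double-bonded to the terminal carbon C2. Neither chain end carries a substituent. On the right, S5 holds C2, and the chain's double bond now joins C6 and C4. S5-C2 forms and O1-C4 breaks. C3-O1 rises to a double bond, and S5-C3 drops to a single bond. C4-C6 rises to a double bond, and C6-C2 drops to a single bond.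

What does the saddle point look like? The reacting atoms form a ring of six atoms there, a boat. The optimised structure has lengths of 2.55 Å for S5-C2 and 1.90 Å for O1-C4 at the transition state. For scale, the ends of the path supply an O1-C4 distance of 1.44 Å at the reactant end of the path and an S5-C2 distance of 1.84 Å at the product end of the path.

How far has each of these bonds come? By bond order is meant the Wiberg bond order in the IAO basis, by charge the IAO charge, at B3LYP-D3(BJ)/def2-SVP. S5-C2 has covered 33% of the way to its product bond order at the transition state, and O1-C4 has covered 52% of the way to its product bond order. At the transition state, O1-C4 is further along than S5-C2.

What of the bonds around C3 and along the chain? Around C3 the saddle point has C3-O1 with a bond order of 1.44 at the transition state and S5-C3 with a bond order of 1.39. Along the chain it has C4-C6 with a bond order of 1.35 and C6-C2 with a bond order of 1.54.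

Does charge collect on O1 or on S5 on the way up? Oxygen goes from a charge of -0.29 e on O1 at the reactant end of the path to a charge of -0.38 e on O1 at the transition state. Sulfur goes from a charge of -0.16 e on S5 at the reactant end of the path to a charge of -0.16 e on S5 at the transition state.

Where does this point lie between the two ends? The two forming and breaking bonds have made 43% of their change in bond order on average. The saddle point is central, and the path runs in one stage.

How high is the climb? The level is PBE0-D3(BJ)/def2-SVP//B3LYP-D3(BJ)/def2-SVP in the gas phase and the energies are given in free energy (low modes after Grimme, 1 atm), unless something else is named; a barrier is counted from the minimum at the reactant end of the path. The calculation gives a 28.6 kcal/mol barrier in free energy (low modes after Grimme, 1 atm) above the minimum at the reactant end of the path at PBE0-D3(BJ)/def2-SVP//B3LYP-D3(BJ)/def2-SVP in the gas phase.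

Does a surrounding medium move this climb? The barrier, counted from the reactant at its lowest located minimum, falls by 1.7 kcal/mol on the way from the gas phase into the SMD (solvation model based on density) continuum model of acetonitrile, at B3LYP-D3(BJ)/def2-SVP, in electronic energy. The barrier, counted from the reactant at its lowest located minimum, moves by 0.9 kcal/mol, which counts as about the same, on the way from the gas phase into the SMD (solvation model based on density) continuum model of toluene, at B3LYP-D3(BJ)/def2-SVP, in electronic energy.

Where does the step end? The path closes with a reaction energy of -12.4 kcal/mol in free energy (low modes after Grimme, 1 atm) between the minima at the two ends of the path at PBE0-D3(BJ)/def2-SVP//B3LYP-D3(BJ)/def2-SVP in the gas phase.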